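The forecaster saw the structures and the bonds that change, and it saw no number from the calculation. The step as drawn runs `[CH:8]#[N+:3][CH2-:6].COC(=O)C[C:9](C)=[CH2:1]>>COC(=O)C[C@:9]1(C)[CH2:6][N:3]=[CH:8][CH2:1]1`. As drawn, from left to right, this step is a 1,3-dipolar cycloaddition of a nitrile ylide to an alkene. Partner A is `[CH:8]#[N+:3][CH2-:6]`, which bears N3, C6 and C8, and partner B is `[CH2:1]=[C:9](C)CC(=O)OC`, which bears C1 and C9.

Reading the drawing, N3 stands between C6 and C8 in partner A. In partner B, C1 is the methylene end of the alkene. C9 is its inner carbon, and it carries the methyl group and the side chain with the ester group. Two bonds form, C8-C1 and C6-C9. The product is a five-membered ring with one nitrogen in it.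

From these structures, the forecaster reasoned that the ylide should act as a strongly nucleophilic partner. It judged that the alkene would get no help from the ester group behind its methylene. The forecaster argued that a small orbital gap should keep the barrier down. It reasoned that the methyl group on C9 would add something to the barrier. The filled orbital of the ylide was expected to meet the empty orbital of the alkene, with the larger coefficient on C1. The forecaster inferred that C8-C1 would be the shorter distance at the transition state. It reasoned that C6-C9 should stay noticeably longer, since C9 is the more substituted carbon. Both distances were expected to stay well away from finished bond lengths. The forecaster concluded that the transition state should come early on the path.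

Now for the optimised saddle point. It has a single imaginary frequency of 407i cm-1, and the path runs in one stage. At this structure the calculation has C8-C1 measuring 2.39 Å at the transition state; the forecast of 2.25 Å for C8-C1 is 0.14 Å shorter than the calculated value and counts as a hit. At the other end of partner A stands C6-C9 measuring 2.48 Å. The forecast of 2.55 Å for C6-C9 is 0.07 Å longer than the calculated value and counts as a hit. For scale, the finished ring has C8-C1 measuring 1.51 Å at the product end of the path, alongside C6-C9 measuring 1.56 Å.

How far have the bonds come at the saddle point? The charges are IAO charges and the bond orders are of Wiberg's kind, in the IAO basis, at B3LYP-D3(BJ)/def2-SVP. The new contacts carry a bond order of 0.26 for C8-C1 at the transition state and a bond order of 0.23 for C6-C9. Inside the partners, the calculation has a bond order of 1.64 for C1-C9 and a bond order of 1.45 for N3-C6. On average the two forming bonds stand at 25% of their change in bond order. On where the saddle point lies along the path, the blind forecast that the transition state would be early holds: this is an early transition state.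

That leaves the energy account. Unless something else is named, an energy here is an electronic energy at B3LYP-D3(BJ)/def2-TZVP on geometries from B3LYP-D3(BJ)/def2-SVP in the gas phase and a barrier is counted from the separated molecules. Reshaping the partners is the opening cost: it takes 11.5 kcal/mol of electronic energy to distort partner A into its transition-state shape at B3LYP-D3(BJ)/def2-SVP in the gas phase. For the alkene partner it takes 6.0 kcal/mol of electronic energy to distort partner B into its transition-state shape at B3LYP-D3(BJ)/def2-SVP in the gas phase. Next to those costs stands an electronic interaction energy of -10.7 kcal/mol between the two distorted partners at the transition state at B3LYP-D3(BJ)/def2-SVP in the gas phase. The whole ring closure comes with a reaction energy that comes to -65.1 kcal/mol between the separate, relaxed molecules of the two sides, in electronic energy at B3LYP-D3(BJ)/def2-TZVP//B3LYP-D3(BJ)/def2-SVP in the gas phase.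

The climb to the saddle point appears at the geometry stage as a barrier that comes to 6.7 kcal/mol above the separated molecules, in electronic energy at B3LYP-D3(BJ)/def2-SVP in the gas phase. The final figure is a barrier that comes to 8.6 kcal/mol above the separated molecules, in electronic energy at B3LYP-D3(BJ)/def2-TZVP//B3LYP-D3(BJ)/def2-SVP in the gas phase. The blind forecast of 6.5 kcal/mol for the barrier in electronic energy above the separated molecules at B3LYP-D3(BJ)/def2-TZVP//B3LYP-D3(BJ)/def2-SVP in the gas phase lies 2.1 kcal/mol under the calculated value. With the geometries unchanged, a better level, ωB97M-V/def2-TZVP, gives this step a reaction energy of -76.8 kcal/mol.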